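Let us start at the board with the two molecules we have: the nitrone `c1ccc([N+:4](=[CH2:5])[O-:6])cc1` and the alkyne `c1coc(C[C:8]#[CH:3])n1`. In the nitrone, C5 is the methylene end, N4 carries the phenyl ring and a positive formal charge, and O6 carries the negative one. In the alkyne, C3 is the terminal carbon with its hydrogen, and C8 is the internal carbon, joined through a methylene link to the oxazole ring.

Two ends of the nitrone meet two ends of the alkyne, and there are two ways to pair them off. We write one of them down: `c1ccc([N+:4](=[CH2:5])[O-:6])cc1.c1coc(C[C:8]#[CH:3])n1>>c1ccc([N:4]2[CH2:5][CH:3]=[C:8](Cc3ncco3)[O:6]2)cc1`. Here C5 bonds to C3 and O6 bonds to C8. The carbon with the substituent ends up bonded to oxygen in the new ring, and we call this the substituted carbon at oxygen path.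

The rival pairing looks like this: `c1ccc([N+:4](=[CH2:5])[O-:6])cc1.c1coc(C[C:8]#[CH:3])n1>>c1ccc([N:4]2[CH2:5][C:8](Cc3ncco3)=[CH:3][O:6]2)cc1`. Here C5 bonds to C8 and O6 bonds to C3. The carbon with the substituent ends up bonded to the methylene carbon, and we call this the substituted carbon at carbon path.

Both products are five-membered rings built from N4, C5, O6 and the two former alkyne carbons. In each product C5-N4 drops to a single bond, and the triple bond of the alkyne is drawn as a double bond inside the ring. The phenyl ring and the oxazole ring keep their bonds as drawn. So the two paths use the same atoms, and all that differs is which alkyne carbon goes to which end of the nitrone.

That leaves us with some open questions. What do the two forming bonds look like at each transition state? How high is each barrier, counted from the same pair of separated molecules? Does either path have the lower barrier, and by how much? And do the two product rings differ in energy?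

We take the substituted carbon at oxygen path to begin with. At its transition state the reacting atoms form a ring of five atoms, and the optimised structure has C5-C3 at 2.20 Å and O6-C8 at 2.23 Å at the transition state of the substituted carbon at oxygen path. We need a yardstick for the forming bonds, and we fix it now: the bond orders are of Wiberg's kind, in the IAO basis, at B3LYP-D3(BJ)/def2-SVP. With that on the board, the two forming bonds have made 28% of their change in bond order on average at the transition state of the substituted carbon at oxygen path.

Now we swap the pairing. The transition state of the rival path also has a ring of five reacting atoms, and the calculation finds C5-C8 at 2.18 Å and O6-C3 at 2.16 Å at the transition state of the substituted carbon at carbon path. Turning to its yardstick, the two forming bonds have made 30% of their change in bond order on average.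

Next comes the height of these two saddle points, and we agree on our terms: the level is ωB97M-V/def2-TZVP//B3LYP-D3(BJ)/def2-SVP in the gas phase, the energies are given in electronic energy and a barrier is counted from the separated molecules, unless something else is named. We can now write both barriers side by side: the barrier in electronic energy above the separated molecules at ωB97M-V/def2-TZVP//B3LYP-D3(BJ)/def2-SVP in the gas phase on the substituted carbon at oxygen path, 8.1 kcal/mol, and that on the substituted carbon at carbon path, 8.2 kcal/mol, are about the same. The gap goes on the line beneath them: the barrier in electronic energy above the separated molecules at ωB97M-V/def2-TZVP//B3LYP-D3(BJ)/def2-SVP in the gas phase of the substituted carbon at carbon path and that of the substituted carbon at oxygen path lie 0.1 kcal/mol apart, which counts as about the same. On our question about the two paths, the substituted carbon at oxygen path and the substituted carbon at carbon path lie too close to name a winner.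

What, then, sets the two transition states apart? We begin with the progress of the forming bonds, where the mean share of their change in bond order that the two forming bonds have made at the transition state of the substituted carbon at oxygen path, 28%, and that at the transition state of the substituted carbon at carbon path, 30%, are about the same. How evenly do the two bonds form on each path? In the calculation, the synchronicity at the transition state of the substituted carbon at oxygen path, 0.84, is smaller than that at the transition state of the substituted carbon at carbon path, 0.90. And where do the saddle points stand along their paths? Here the transition state is early in both paths.

Then we go back to the two rings we drew at the start, where the reaction energy in electronic energy between the separate, relaxed molecules of the two sides at ωB97M-V/def2-TZVP//B3LYP-D3(BJ)/def2-SVP in the gas phase on the substituted carbon at carbon path, -54.2 kcal/mol, is higher than that on the substituted carbon at oxygen path, -56.6 kcal/mol. Our last line on the board is the pair of barriers at the level of the geometries themselves, where the barrier in electronic energy above the separated molecules at B3LYP-D3(BJ)/def2-SVP in the gas phase on the substituted carbon at oxygen path, 2.3 kcal/mol, and that on the substituted carbon at carbon path, 2.4 kcal/mol, are about the same.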